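At the reactant end of the path stands a single molecule, `COc1ccc([C:3]2=[CH:9][CH2:6][S:5](=O)(=O)[C@H:8]2C)cc1`, and this discussion keeps to what can be read from its structure and to what the calculation establishes for this one case. Five atoms make up its ring: C3, C9, C6, S5 and C8. S5 carries two oxygen atoms and is bonded to C6 and to C8. C3 bears the methoxyphenyl group, C8 bears the methyl group, C6 is a methylene carbon, and a double bond joins C3 and C9.

The step as drawn is `COc1ccc([C:3]2=[CH:9][CH2:6][S:5](=O)(=O)[C@H:8]2C)cc1>>COc1ccc(/[C:3]([CH:9]=[CH2:6])=[CH:8]\C)cc1.O=[S:5]=O`. As drawn, from left to right, this step is a cheletropic loss of sulfur dioxide from a 3-sulfolene to a diene.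

The two sides of the arrow fix the bookkeeping. C6-S5 breaks and C8-S5 breaks. Once both are gone, S5 and its two oxygen atoms stand apart as `O=[S:5]=O`. The oxygen atoms stay on S5 on both sides of the arrow. Three carbon-carbon bonds change their order: C6-C9 rises to a double bond, C3-C8 rises to a double bond, and C9-C3 drops to a single bond. The ring is gone, and the chain of C8, C3, C9 and C6 remains as the diene `[CH2:6]=[CH:9]/[C:3](=[CH:8]/C)c1ccc(OC)cc1`, with the methoxyphenyl group still on C3 and the methyl group still on C8.

The drawing says which bonds change. It leaves open how the energy and the bonds run along the path. Is there one stage or several? Where does the transition state lie, and how high does it stand? Do C6-S5 and C8-S5 change together, or one after the other? And where does the product end lie relative to the reactant end?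

Two conventions apply to all that comes next. For the energies, the level is B3LYP-D3(BJ)/def2-SVP in the gas phase and the energies are given in electronic energy, unless something else is named; a barrier is counted from the minimum at the reactant end of the path. For the bonds, the charges are IAO charges and the bond orders are of Wiberg's kind, in the IAO basis.

On the number of stages, the path has a single stage. Its saddle point is the next place to look. The transition state lies at 50% of the stretch of the path in which the bonds change. The two bonds to S5 are what to look at there: at 50% of the stretch of the path in which the bonds change the electronic energy at B3LYP-D3(BJ)/def2-SVP in the gas phase is 19.7 kcal/mol above the minimum at the reactant end of the path, with C6-S5 at 2.39 Å (bond order 0.31), C8-S5 at 2.18 Å (0.42).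

The climb to this saddle point comes out as a 19.7 kcal/mol barrier in electronic energy above the minimum at the reactant end of the path at B3LYP-D3(BJ)/def2-SVP in the gas phase. Beside it stands a 32.6 kcal/mol barrier in electronic energy above the minimum at the reactant end of the path at ωB97M-V/def2-TZVP//B3LYP-D3(BJ)/def2-SVP in the gas phase.

Turning to the bonds themselves, judged by how far the bond changes have come, the transition state is central. On the sequence of the two bonds to sulfur, C6-S5 is half changed at 44% of the stretch of the path in which the bonds change, and C8-S5 is half changed at 52% of that stretch.

The next thing to look at is the distance from S5 to each of its two carbon neighbours at the close of the stretch: at 100% of the stretch of the path in which the bonds change the electronic energy at B3LYP-D3(BJ)/def2-SVP in the gas phase is 8.1 kcal/mol above the minimum at the reactant end of the path, with C6-S5 at 2.99 Å (bond order 0.03), C8-S5 at 2.67 Å (0.10).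

At 100% of that stretch the path is not yet at its end: the energy there lies 6.0 kcal/mol above the minimum at the product end of the path. The step as a whole comes with a reaction energy in electronic energy between the minima at the two ends of the path at B3LYP-D3(BJ)/def2-SVP in the gas phase that comes to 2.1 kcal/mol. With the geometries unchanged, a better level, ωB97M-V/def2-TZVP, gives this step a reaction energy of +15.3 kcal/mol.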